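`COC(=O)C[C:7]#[N+:2][S-:3].CS[CH:1]=[CH2:8]>>COC(=O)C[C:7]1=[N:2][S:3][CH2:8][C@@H:1]1SC`

`[CH:7]#[N+:2][S-:3].CS[CH:1]=[CH2:8]>>CS[C@H:1]1[CH:7]=[N:2][S:3][CH2:8]1`

Read from left to right, both reactions drawn here are of one class: each is a 1,3-dipolar cycloaddition of a nitrile sulfide to an alkene.

One group separates the two reactions, and it sits on C7. In the (methoxycarbonyl)methyl member C7 carries a methylene that bears a methyl ester; in the hydrogen member C7 carries a hydrogen. C7 gains a bond in the reaction, and the varied group stands directly on this reacting atom. The rest of the drawing is common to both members. The nitrile sulfide is the chain C7, N2, S3, with a triple bond between C7 and N2, a formal positive charge on N2 and a formal negative charge on S3. The alkene partner, identical in both members, has a double bond between C1 and C8; C1 bears a methylthio group and C8 is a terminal methylene. Two bonds form: C7-C1 and S3-C8. C1-C8 drops to a single bond, and C7-N2, drawn triple in the nitrile sulfide, is drawn double in the product. No bond is drawn as breaking. Each product is a neutral five-membered ring of three carbons, one nitrogen and one sulfur. In it, S3 is bonded to N2 and C8, C1 carries the methylthio group and a hydrogen, and C7 carries the varied group.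

Which barrier is the lower is said only for gaps over 1.0 kcal/mol; one set of geometries, from B3LYP-D3(BJ)/def2-SVP, serves both levels; the numbers compared are electronic energies in the gas phase; both members' barriers are counted from the separated molecules.

For the (methoxycarbonyl)methyl member the barrier at B3LYP-D3(BJ)/def2-SVP is 3.4 kcal/mol, for the hydrogen member it is 5.9 kcal/mol, a gap of 2.5 kcal/mol with the (methoxycarbonyl)methyl member as the lower.

At B3LYP-D3(BJ)/def2-TZVP the calculation gives 7.2 kcal/mol for the (methoxycarbonyl)methyl member and 8.3 kcal/mol for the hydrogen member; the gap is 1.1 kcal/mol, and the lower barrier is the (methoxycarbonyl)methyl member's.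

The barriers move by +3.8 kcal/mol for the (methoxycarbonyl)methyl member and by +2.4 kcal/mol for the hydrogen member between B3LYP-D3(BJ)/def2-SVP and B3LYP-D3(BJ)/def2-TZVP; the gap between the two, counted as the hydrogen member's barrier less the (methoxycarbonyl)methyl member's, changes from +2.5 kcal/mol to +1.1 kcal/mol, by 1.4 kcal/mol.

Across 522 counted pairs of 364 reactions in this class, by size, the median move is 2.7 kcal/mol for a barrier and 0.4 kcal/mol for a gap, and eight gaps of ten move by 0.8 kcal/mol or less; where the gap is called at B3LYP-D3(BJ)/def2-SVP, in 284 pairs, the order holds at B3LYP-D3(BJ)/def2-TZVP in 254, turns in none and is too close to call in 30; this pair is among those counted.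

Turning to a further pair of the class, what the gap is at B3LYP-D3(BJ)/def2-SVP serves as the estimate at B3LYP-D3(BJ)/def2-TZVP, and 0.8 kcal/mol is what eight of ten keep within; a barrier by itself moves by 2.7 kcal/mol in the median, at least twice as far as a gap (0.4 kcal/mol); none of these numbers says how accurate either level is.

Worked on this pair: a move of 1.4 kcal/mol, beyond the 0.8 kcal/mol that eight of ten keep; the (methoxycarbonyl)methyl member has the lower barrier at B3LYP-D3(BJ)/def2-SVP and at B3LYP-D3(BJ)/def2-TZVP alike: the order holds.

How often such an estimate holds was counted on some computed cases of the class; for further cases it may hold less often.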